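Seeing `Cl[C:5]([CH:7]=[C:10]=[O:1])=[O:4].C[C:8](c1cc(F)cc(F)c1)=[O:2]>>C[C@:8]1(c2cc(F)cc(F)c2)[O:4][C:5](Cl)=[CH:7][C:10](=[O:1])[O:2]1`, the forecaster thought of a four-atom chain meeting a two-atom carbonyl.

The step drawn here, read from left to right, is a [4+2] cycloaddition of an alpha-oxoketene with a carbonyl compound to a 1,3-dioxin-4-one.

Partner A is `[O:1]=[C:10]=[CH:7][C:5](=[O:4])Cl`, which bears O1, O4, C5, C7 and C10, and partner B is `C[C:8](=[O:2])c1cc(F)cc(F)c1`, which bears O2 and C8.

What can be read off the drawing alone? In partner A the chain runs from O4 through C5 and C7 to C10. C5 carries the chlorine and C10 carries O1. In partner B, C8 carries a methyl group and a difluorophenyl ring, and it is joined to O2. Two bonds form, O4-C8 and C10-O2, and the product holds a six-membered ring. In the same step C5-C7 rises to a double bond, while O4-C5, C7-C10 and C8-O2 each drop to a single bond. That much is certain. How high the pass lies, how long the new contacts are and how far the step has run at its top all remain to be established.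

The forecaster reasoned that O2 would act as a lone-pair donor. It reasoned that C10 would be the most electrophilic site, flanked by O1 and conjugated to the acid chloride carbonyl. The forecaster thought that O4-C8 would form only once C8 had become electrophilic through oxocarbenium character at O2. It expected C10-O2 to be well on the way to a full bond at the transition state. It expected O4-C8 to be still long and loose there. For the barrier, the forecaster reasoned that the chlorine on C5 would make partner A a better electrophile. It thought that the two fluorines would make O2 a slightly poorer donor. The forecaster judged that a ketone would be a worse partner than an aldehyde. It assumed that the entropy lost in a bimolecular association would add to the free energy barrier. The forecaster concluded that the transition state would be central overall, with one bond largely formed and the other barely begun.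

Each of these claims needs testing, and any energy needs a convention: energies are given in free energy (harmonic, 1 atm) at ωB97M-V/def2-TZVP//B3LYP-D3(BJ)/def2-SVP in the gas phase, unless something else is named, and a barrier is counted from the separated molecules. Does the step pay for itself at all? The calculation reports a -0.3 kcal/mol reaction energy in free energy (harmonic, 1 atm) between the separate, relaxed molecules of the two sides at ωB97M-V/def2-TZVP//B3LYP-D3(BJ)/def2-SVP in the gas phase. How high is the pass, and how much does that answer depend on the method?

With the saddle point and the minima on both sides kept as optimised at B3LYP-D3(BJ)/def2-SVP, the barrier in free energy (harmonic, 1 atm) above the separated molecules in the gas phase comes to 15.2 kcal/mol at B3LYP-D3(BJ)/def2-SVP, 22.4 kcal/mol at B3LYP/6-31G(d), 17.3 kcal/mol at M06-2X/6-31G(d), 21.2 kcal/mol at M06-2X/def2-TZVP and 19.9 kcal/mol at ωB97M-V/def2-TZVP.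

The blind forecast of 27.0 kcal/mol for the barrier in free energy (harmonic, 1 atm) above the separated molecules at ωB97M-V/def2-TZVP//B3LYP-D3(BJ)/def2-SVP in the gas phase lies 7.1 kcal/mol over the calculated value.

What does it cost to bend each molecule into its shape at the transition state? The electronic distortion energy of partner A at B3LYP-D3(BJ)/def2-SVP in the gas phase, 21.9 kcal/mol, is larger than that of partner B, 6.0 kcal/mol. Set against that cost stands an electronic interaction energy of -27.5 kcal/mol between the two distorted partners at the transition state at B3LYP-D3(BJ)/def2-SVP in the gas phase. Which pairing of frontier orbitals lies closer? The gap from the HOMO of partner A to the LUMO of partner B at B3LYP-D3(BJ)/def2-SVP, 5.8 eV, is larger than the gap from the HOMO of partner B to the LUMO of partner A at B3LYP-D3(BJ)/def2-SVP, 4.9 eV.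

Does charge pass between the molecules, and what do the words charge and bond order mean here? On the second point, the charges are IAO charges and the bond orders are of Wiberg's kind, in the IAO basis, at B3LYP-D3(BJ)/def2-SVP. On the first, partner A has taken up 0.25 e of charge at the transition state, and partner B has given up 0.25 e of charge at the transition state. The atoms that meet deserve a check of their own. The path starts from O2 with a charge of -0.40 e at the reactant end of the path and arrives at O2 with a charge of -0.34 e at the transition state. At the other end of that contact, the path starts from C10 with a charge of 0.51 e at the reactant end of the path and arrives at C10 with a charge of 0.48 e at the transition state.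

What of the geometry? The optimised structure has O4-C8 measuring 2.24 Å.

The forecast of 2.40 Å for O4-C8 is 0.16 Å longer than the calculated value.

Turning to the other new bond, the structure has C10-O2 measuring 1.75 Å.

The forecast of 1.80 Å for C10-O2 is 0.05 Å longer than the calculated value and counts as a hit.

A length means little without its end point, and the product end of the path has O4-C8 measuring 1.45 Å at the product end of the path and C10-O2 measuring 1.39 Å.

Lengths alone leave open how far the electrons have moved, so the bond orders come next. The transition state carries an O4-C8 bond order of 0.13 at the transition state and a C10-O2 bond order of 0.46. The carbonyl bonds of the two partners stand at a C8-O2 bond order of 1.53 and an O4-C5 bond order of 1.64. Set on the scale of the whole path, O4-C8 stands at 15% of its change in bond order, and C10-O2 stands at 47% of its change in bond order. At the transition state, O4-C8 is less advanced than C10-O2. What remains is the overall position on the path. The two forming bonds have made 31% of their change in bond order on average at the transition state, with a synchronicity of 0.49 at the transition state.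

The blind forecast that the transition state would be central does not hold: this is an early transition state.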